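The case under discussion is the reaction `CC1[NH:6][CH:1]1[OH:8].C[CH:2]=[CH2:3]>>CC([NH:6][CH:2](C)[CH3:3])[CH:1]=[O:8]`. Read as drawn, the first partner, `CC1[NH:6][CH:1]1[OH:8]`, is a three-membered ring of two carbons and a nitrogen. Within that ring N6 bears one hydrogen, C1 bears the hydroxy group O8-H8, and the third ring atom, a carbon, bears a methyl group. The second partner, `[CH2:3]=[CH:2]C`, carries a methyl group on C2, while C3 is a bare methylene end. On the right-hand side stands `C[CH:2]([CH3:3])[NH:6]C(C)[CH:1]=[O:8]`, an open chain. There C1 is doubly bonded to O8 and remains attached to the carbon with the methyl group. N6 links that same carbon to C2, and C3 has become a methyl group that includes the former H8.

The drawn structures fix the bookkeeping. Two bonds form, C3-H8 and C2-N6, and two break, O8-H8 and N6-C1. C1-O8 rises to a double bond, and C2-C3 drops to a single bond. The other two bonds of the three-membered ring remain in place on both sides of the arrow. H8 thus passes from O8 to C3, and N6 passes from C1 to C2. The reacting atoms form a ring of six atoms at the transition state: C1, O8, H8, C3, C2 and N6.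

From these structures the forecaster reasoned that all these events would be coupled through one cyclic array, so the path should run in one continuous stage. The forecaster reasoned that a plain alkene, a weakly nucleophilic nitrogen and a stretching oxygen-hydrogen bond would all add to the barrier, and that opening the ring should take something off it. It expected O8-H8 to stretch ahead of C3-H8, since the hydrogen would have to cross a fairly long gap. It also expected a strongly exothermic step, and it reasoned that this should keep the transition state from lying late. The forecaster concluded that the geometry would be central between the complex and the product.

The path itself comes next, and two conventions apply to it. Throughout, barriers are counted from the complex of the two partners; unless something else is named they are given in electronic energy, in the gas phase, at B3LYP-D3(BJ)/def2-SVP. Likewise, by bond order is meant the Wiberg bond order in the IAO basis, by charge the IAO charge.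

Where along the path does the saddle point stand? The transition state lies at 31% of the stretch of the path in which the bonds change. The four bonds with a hydrogen or a nitrogen at stake are the things to look at in the molecule there. 31% into the stretch of the path in which the bonds change, the electronic energy at B3LYP-D3(BJ)/def2-SVP in the gas phase stands at 43.6 kcal/mol above the complex of the two partners; C3-H8 is 1.27 Å long (bond order 0.54), C2-N6 is 2.40 Å long (0.29), O8-H8 is 1.35 Å long (0.32), N6-C1 is 1.92 Å long (0.49). The climb to this point comes out as a barrier in electronic energy above the complex of the two partners at B3LYP-D3(BJ)/def2-SVP in the gas phase that comes to 43.6 kcal/mol. Beside it stands a barrier in electronic energy above the complex of the two partners at ωB97M-V/def2-TZVP//B3LYP-D3(BJ)/def2-SVP in the gas phase that comes to 51.5 kcal/mol. The blind forecast of 35.0 kcal/mol for the barrier in electronic energy above the complex of the two partners at B3LYP-D3(BJ)/def2-SVP in the gas phase was 8.6 kcal/mol too low.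

The same geometry also speaks to the position of the saddle point along the reaction. C3-H8 is further along than C2-N6 at the transition state. Equally, at the transition state, C2-N6 is less advanced than O8-H8. On location, the blind forecast that the transition state would be central holds: judged by how far the bond changes have come, the transition state is central.

Do the four bonds change together or one after the other? Each can be placed on the stretch by the point at which it has gone through the middle of its change. O8-H8 is half changed at 29% of the stretch of the path in which the bonds change, and C3-H8 is half changed at 30% of that stretch. N6-C1 is half changed at 31% of that stretch, and C2-N6 is half changed at 43% of that stretch. For the sequence at the migrating H8, the blind forecast that O8-H8 would change before C3-H8 along the path stays open: the calculation does not settle it. The forecast that the path would run in one stage holds: the path runs in one stage.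

Next comes a point near the far limit of that stretch, and the same four bonds are the ones to read there. 98% into the stretch of the path in which the bonds change, the electronic energy at B3LYP-D3(BJ)/def2-SVP in the gas phase stands at 2.1 kcal/mol above the complex of the two partners; C3-H8 is 1.09 Å long (bond order 0.93), C2-N6 is 1.69 Å long (0.92), O8-H8 is 1.96 Å long (0.03), N6-C1 is 2.26 Å long (0.09). The point at 98% of that stretch is not the path's end: its energy stands 37.7 kcal/mol above the minimum at the product end of the path. The step has a reaction energy of -35.6 kcal/mol in electronic energy between the minima at the two ends of the path at B3LYP-D3(BJ)/def2-SVP in the gas phase.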